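`[CoH:1]<-1(<-[P:2](C)(c2ccccc2)C)(<-[C-]#[O+])(<-[C-:3]#[O+])<-[CH2:4]=[CH:6]1c1ncnc2c1n(Cc1ccccc1)cn2`

A: Around Co1 sit the hydride H1 and a vinyl purine, with a benzyl group on a ring nitrogen, held side-on through C4 and C6: `[CoH:1]<-1(<-[P:2](C)(c2ccccc2)C)(<-[C-]#[O+])(<-[C-:3]#[O+])<-[CH2:4]=[CH:6]1c1ncnc2c1n(Cc1ccccc1)cn2>>[Co:1](<-[C-:3]#[O+])(<-[P:2](c1ccccc1)(C)C)(<-[C-]#[O+])[CH2:4][CH2:6]c1c2c(ncn2Cc2ccccc2)ncn1`.

B: What else does the metal carry?

A: At the start Co1 carries dimethylphenylphosphine and two carbon monoxide ligands.

B: What kind of step is this?

A: In kind, the step is an insertion of an alkene into a cobalt-hydrogen bond that gives the linear alkyl. C6-H1 forms, and Co1-H1 and Co1-C6 pass into an agostic contact. OrbMol v2 (a neural network potential) gave both energies and geometries; OrbMol v2 aims to copy ωB97M-V/def2-TZVPD, and a small network taught at this level on like steps corrected both geometries and energies.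

B: Which spin state applies?

A: All three points were calculated with paired spins, as a singlet.

B: And the arrangement of the ligands?

A: One arrangement of the ligands was computed. No other reactive group of the molecule was tried.

B: The forecaster had the structures, the type of step, the method and a remark on the start, and no number. The forecaster judged that the electron-poor purine made the alkene a good acceptor of back-donation from cobalt, a tight hold that had to be given up. It reasoned that the alkene first had to turn until C6 lay in line with the cobalt-hydrogen bond, an added cost on top of the migration itself. It mistook C6, the more hindered end, for the electronically receptive one, which in this vinyl purine is the terminal carbon C4, and it expected the hydride to reach C6, helped by the strong donor phosphine, while the carbonyls kept the metal electron-poor enough to accept the alkyl. It judged the barrier moderate. It reasoned that the new cobalt-carbon sigma bond at C4 and the carbon-hydrogen bond at C6, with a hydrogen on C6 probably agostic at the vacant site, paid for the lost alkene hold and conjugation, and it expected a slightly uphill step. From that near balance it expected H1 to bridge at the transition state while still firmly on the metal.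

A: What did the calculation find for the climb?

B: Gas-phase electronic energy is meant, measured from the starting form. The path passes a climb of 15.2 kcal/mol to the saddle point. The path began from a single initial conformer. The step ends 7.5 kcal/mol above its start. The product then faces an activation barrier of 7.7 kcal/mol for the way back. Zero-point energy is left out of the electronic energies, and a hydrogen moves in this step. Just this one step of the cycle was computed.

A: How did the forecast fare on energy?

B: The guess of 14.0 kcal/mol for the barrier was 1.2 kcal/mol too low. On end minus start the forecaster said 2.0 kcal/mol, which is 5.5 kcal/mol too low.

A: How do the ligands move around the metal?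

B: At the start P2 stands opposite H1 on Co1, and at the end it stands beside H1. At the start the alkene lies across the line from Co1 to H1, and at the saddle point it is still partly turned.

A: And the moving hydrogen?

B: Co1-H1 runs from 1.46 Å in the first minimum to 1.48 Å at the transition state and to 1.71 Å in the second minimum. At the transition state C6-H1 is 1.54 Å, in the second minimum 1.17 Å. The angle Co1-H1-C6 measures 86° at the saddle.

A: What happens to the carbons of the alkene?

B: At the transition state Co1-C6 comes to 2.05 Å; it is 2.07 Å in the first minimum and 2.19 Å in the second minimum. C6-C4 is 1.43 Å in the transition state, against 1.40 Å in the first minimum and 1.50 Å in the second minimum. Co1-C4 passes from 2.01 Å at the saddle point to 1.95 Å in the second minimum. Though it is not drawn, at the end H1 and C6 are still held by Co1, an agostic contact.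

A: How did the forecast fare on the saddle point?

B: On C6-H1 at the saddle point the forecaster named 1.70 Å, which is 0.16 Å too long. For Co1-H1 at the saddle point the forecast stood at 1.55 Å, 0.07 Å too long. The drawing fixed which carbon ends on cobalt, and the calculation did not choose it.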